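The forecaster thought of a nucleophilic dipole meeting an electrophilic alkene on seeing `[CH:3]#[N+:8][CH2-:4].N#CCOC(=O)[CH:7]=[CH2:6]>>N#CCOC(=O)[C@@H:7]1[CH:3]=[N:8][CH2:4][CH2:6]1`. The step drawn here, read from left to right, is a 1,3-dipolar cycloaddition of a nitrile ylide to an alkene. Partner A is `[CH:3]#[N+:8][CH2-:4]`, which bears C3, C4 and N8, and partner B is `[CH2:6]=[CH:7]C(=O)OCC#N`, which bears C6 and C7. Two new bonds, C3-C7 and C4-C6, form in this step. C7-C6, double in partner B, drops to a single bond, and C3-N8, triple in partner A, drops to a double bond. The drawn product is a five-membered ring that carries the ester group, and that ring holds one nitrogen atom beside four carbon atoms.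

How high should the climb be? The forecaster reasoned that this pairing would be the most favourable electronic match for the step. The forecaster expected a low barrier in electronic terms. The free-energy barrier should be raised mainly by the loss of translational and rotational freedom as two molecules combine.

What should the forming bonds look like at the saddle point? The forecaster pictured the charged carbon C4 attacking the unsubstituted carbon C6 as the event that should be well advanced. The bond from C3 to C7 should lag considerably because C7 bears the ester group.

And the look of the transition state as a whole? A low electronic barrier and a large release of energy should make it resemble the reactants. The forecaster concluded that it would be early with both forming bonds still long.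

How high is the climb in the calculation? Unless something else is named, barriers are counted from the separated molecules and given in free energy (low modes after Grimme, 1 atm), in the gas phase, at M06-2X/def2-TZVP//B3LYP-D3(BJ)/def2-SVP. One set of structures, the saddle point and the minima on both sides as optimised at B3LYP-D3(BJ)/def2-SVP, gives a barrier in free energy (low modes after Grimme, 1 atm) above the separated molecules in the gas phase of 9.9 kcal/mol at B3LYP-D3(BJ)/def2-SVP, 8.7 kcal/mol at PBE0-D3(BJ)/def2-SVP, 9.8 kcal/mol at PBE0-D3(BJ)/def2-TZVP, 12.6 kcal/mol at ωB97X-D/def2-SVP and 12.5 kcal/mol at M06-2X/def2-TZVP. The blind forecast of 14.0 kcal/mol for the barrier in free energy (low modes after Grimme, 1 atm) above the separated molecules at M06-2X/def2-TZVP//B3LYP-D3(BJ)/def2-SVP in the gas phase was 1.5 kcal/mol too high, which counts as a hit.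

Now the saddle point itself. Its shape is s-cis, with the oxygen of the non-reacting carbonyl group on the same side of its bond to C7 as the double bond C7-C6. The optimised structure has C3-C7 measuring 2.55 Å at the transition state. The forecast of 2.50 Å for C3-C7 was 0.05 Å too short, which counts as a hit. The second forming bond comes in with C4-C6 measuring 2.35 Å. The forecast of 2.15 Å for C4-C6 was 0.20 Å too short. This geometry carries a single imaginary frequency of 326i cm-1. Of the stretching of the two forming bonds in the imaginary mode, C3-C7 makes up 27%; of the stretching of the two forming bonds in the imaginary mode, C4-C6 makes up 73%.

What does it take to bring the two molecules into this geometry? The calculation needs 10.1 kcal/mol of electronic energy to distort partner A into its transition-state shape at B3LYP-D3(BJ)/def2-SVP in the gas phase. Partner B asks for 3.8 kcal/mol of electronic energy to distort partner B into its transition-state shape at B3LYP-D3(BJ)/def2-SVP in the gas phase. In the same geometry the two partners feel an electronic interaction energy of -18.2 kcal/mol between the two distorted partners at the transition state at B3LYP-D3(BJ)/def2-SVP in the gas phase.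

Where does the path end? The finished ring has C3-C7 measuring 1.53 Å at the product end of the path and C4-C6 measuring 1.55 Å. The whole step comes with a reaction energy that comes to -52.9 kcal/mol between the separate, relaxed molecules of the two sides, in free energy (low modes after Grimme, 1 atm) at M06-2X/def2-TZVP//B3LYP-D3(BJ)/def2-SVP in the gas phase.

How far have the bonds come at the saddle point? Bond orders are Wiberg bond orders in the IAO basis and charges are IAO charges, at B3LYP-D3(BJ)/def2-SVP. The two forming bonds stand at a C3-C7 bond order of 0.17 at the transition state and a C4-C6 bond order of 0.29. Beside them stand a C7-C6 bond order of 1.62 and an N8-C4 bond order of 1.43. C3-C7 has made 16% of its change in bond order, and C4-C6 has made 28% of its change in bond order. The two forming bonds have made 22% of their change in bond order on average, with a synchronicity of 0.73 at the transition state. Along the path the bonds change in one stage. The blind forecast that the transition state would be early holds: this is an early transition state.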